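The bonds to be made and broken in `Fc1cc(F)cc([C:5](=[O:2])[CH2:6][B:3]2OCCCO2)c1>>Fc1cc(F)cc([C:5]([O:2][B:3]2OCCCO2)=[CH2:6])c1` are B3-O2, which forms, and B3-C6, which breaks. The step drawn here, read from left to right, is a 1,3-shift of boron from carbon to oxygen in an alpha-boryl ketone. The reactant, `[O:2]=[C:5]([CH2:6][B:3]1OCCCO1)c1cc(F)cc(F)c1`, is a ketone. Its carbonyl carbon C5 carries O2 through a double bond, and its other two substituents are an aromatic ring and the methylene carbon C6. The aromatic ring is a phenyl ring with a fluorine atom on each of the two positions meta to C5. C6 bears two hydrogen atoms and is bonded to C5 and to B3. In the reactant, B3 has one carbon and two oxygens as neighbours. The boron atom stands in a six-membered ring, closed by two oxygen atoms and a chain of three methylene carbons. The atoms O2, C5, C6 and B3 form an open chain in that order. In the product, `[CH2:6]=[C:5]([O:2][B:3]1OCCCO1)c1cc(F)cc(F)c1`, a boron enolate, C5-O2 drops to a single bond and C6-C5 rises to a double bond. O2 now bridges C5 and B3, B3 bears three oxygen atoms, and C6 is a terminal methylene carbon with C5 as its one neighbour besides two hydrogen atoms. Electronic energies in the gas phase, barriers from the reactant at its lowest located minimum; both levels on geometries from B3LYP-D3(BJ)/def2-SVP. 28.7 kcal/mol at B3LYP-D3(BJ)/def2-SVP, 30.0 kcal/mol at B3LYP-D3(BJ)/def2-TZVP: this step's barrier moves by +1.3 kcal/mol between the two. The moves of 88 steps computed alike in its class have the median +1.4 kcal/mol; between +0.6 kcal/mol and +1.8 kcal/mol fall eight of ten moves: this step lies inside that span. Take the barrier at B3LYP-D3(BJ)/def2-SVP of a next step computed alike and add the median of its class; the barrier at B3LYP-D3(BJ)/def2-TZVP should lie within 0.8 kcal/mol of that: for eight of ten or more of the counted steps the allowance was enough. By themselves this step's two barriers differ by 1.3 kcal/mol; after the median is added the sum, 30.1 kcal/mol, stands 0.1 kcal/mol away, within the allowance. This step belongs to the 88 steps counted.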